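`CC(C)(C)/[CH:3]=[CH:1]\[CH2:7][N:9]=[N+:5]=[N-:8]`

What happens to the azide's hop along a three-carbon chain when the group on C3 goes from tert-butyl to 4-cyanophenyl? The tert-butyl member is drawn as `CC(C)(C)/[CH:3]=[CH:1]\[CH2:7][N:9]=[N+:5]=[N-:8]>>CC(C)(C)[C@H:3]([CH:1]=[CH2:7])[N:8]=[N+:5]=[N-:9]`. The 4-cyanophenyl member is drawn as `N#Cc1ccc(/[CH:3]=[CH:1]\[CH2:7][N:9]=[N+:5]=[N-:8])cc1>>N#Cc1ccc([C@H:3]([CH:1]=[CH2:7])[N:8]=[N+:5]=[N-:9])cc1`.

Read the two drawings side by side and the reacting atoms carry the same labels. N9 sits on the methylene carbon C7, N5 is the middle nitrogen, N8 is the end nitrogen, and C1 and C3 share the double bond. N8-C3 forms and N9-C7 breaks in the same step. The chain shifts its double bond as well: C7-C1 rises to a double bond and C1-C3 drops to a single bond. The group that differs stands on C3. That atom gains a bond. C7, the atom that loses one, lies at the other end of the chain, with C1 between them.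

How high is the barrier with each group? Does the new bond at C3 come along any differently? What about the old bond at C7? And where does each step end?

Unless something else is named, an energy here is an electronic energy at ωB97M-V/def2-TZVP on geometries from B3LYP-D3(BJ)/def2-SVP in the gas phase, and a barrier is counted from the reactant at its lowest located minimum. For the barrier itself, from the tert-butyl member to the 4-cyanophenyl member the barrier in electronic energy above the reactant at its lowest located minimum at ωB97M-V/def2-TZVP//B3LYP-D3(BJ)/def2-SVP in the gas phase goes up by 2.3 kcal/mol, from 26.4 kcal/mol to 28.7 kcal/mol.

Now the transition states, one bond at a time. By bond order is meant the Wiberg bond order in the IAO basis, at B3LYP-D3(BJ)/def2-SVP. The group stands on C3, and the bond to ask about is N8-C3. How far has it come, and how evenly do the two bonds change? The two members are about the same in the mean share of their change in bond order that the two forming and breaking bonds have made, the share of its change in bond order that N8-C3 has made and the synchronicity, all at the transition state.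

Then the bond at the other end of the chain: how far has N9-C7 gone in each member? N9-C7 stands at 61% of its change in bond order at the transition state of the tert-butyl member, and N9-C7 stands at 66% of its change in bond order at the transition state of the 4-cyanophenyl member.

Within each member, which of the two bonds has come further? At the transition state of the tert-butyl member, N9-C7 is further along than N8-C3. At the transition state of the 4-cyanophenyl member, N8-C3 is less advanced than N9-C7. And where along the path does the transition state stand? The transition state is central in both members.

Now the ends of the steps. The products are `[CH2:7]=[CH:1][C@H:3]([N:8]=[N+:5]=[N-:9])C(C)(C)C` and `[CH2:7]=[CH:1][C@H:3]([N:8]=[N+:5]=[N-:9])c1ccc(C#N)cc1`, each with the azide on C3 through N8 and a double bond between C1 and C7. Comparing the two from start to finish, the reaction energy in electronic energy between the reactant and the product, each at its lowest located minimum at ωB97M-V/def2-TZVP//B3LYP-D3(BJ)/def2-SVP in the gas phase for the tert-butyl member, -4.3 kcal/mol, is lower than that for the 4-cyanophenyl member, 0.3 kcal/mol. For a second reading of the two barriers, the barrier in electronic energy above the reactant at its lowest located minimum at B3LYP-D3(BJ)/def2-SVP in the gas phase for the 4-cyanophenyl member, 26.9 kcal/mol, is higher than that for the tert-butyl member, 24.3 kcal/mol.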